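`CC(=O)/[CH:3]=[N+:4](/C)[O-:7].CN(C)[C:5]#[C:9]C`

Let us begin with the ring of five atoms in which the bonds change: C3, N4, O7, C9 and C5. We write the step on the board as `CC(=O)/[CH:3]=[N+:4](/C)[O-:7].CN(C)[C:5]#[C:9]C>>CC(=O)[C@H:3]1[N:4](C)[O:7][C:9](C)=[C:5]1N(C)C`. As drawn, from left to right, this step is a 1,3-dipolar cycloaddition of a nitrone to an alkyne.

Now we read the left side. One molecule has C3, which carries a hydrogen and the carbonyl group and is double-bonded to N4. N4 carries a methyl group and a formal positive charge, and it is bonded to O7, which has the formal negative charge. In the other molecule, C5 and C9 are joined by a triple bond; C5 carries the dimethylamino group and C9 a methyl group. Two bonds form, C3-C5 and O7-C9, and the ring closes. C3-N4 drops to a single bond. C5-C9 is drawn as a triple bond on the left and as a double bond on the right. The formal charges of the left side are gone from the drawing on the right, and C3 is now a stereocentre. At the saddle point the arrangement is s-trans: the oxygen of the carbonyl group on C3 lies on the side of its bond to C3 away from the double bond C3-N4.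

What, then, do we call the barrier of this one saddle point? From which zero do we count it, and in which kind of energy? How high is it? How far does the number move on the same structures when the level changes, and how far when the surroundings of the molecules change?

We fix our terms for the numbers on the board: here the level is ωB97M-V/def2-TZVP//B3LYP-D3(BJ)/def2-SVP in the gas phase, energies are told in electronic energy and a barrier is measured from the complex of the two partners, save where something else is named. For our saddle point, the calculation finds a 21.9 kcal/mol barrier at ωB97M-V/def2-TZVP//B3LYP-D3(BJ)/def2-SVP in the gas phase, in electronic energy, above the complex of the two partners.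

Now we hold the structures fixed and change only the method that prices them. One set of structures, the saddle point and the minima on both sides as optimised at B3LYP-D3(BJ)/def2-SVP, gives a barrier in electronic energy above the complex of the two partners in the gas phase of 19.9 kcal/mol at B3LYP-D3(BJ)/def2-SVP, 21.1 kcal/mol at M06-2X/6-31G(d), 20.0 kcal/mol at PBE0-D3(BJ)/def2-TZVP and 21.9 kcal/mol at ωB97M-V/def2-TZVP. We write each shift beside the value from the level of the geometry. Going from B3LYP-D3(BJ)/def2-SVP to M06-2X/6-31G(d)//B3LYP-D3(BJ)/def2-SVP, in electronic energy in the gas phase, raises the barrier, counted from the complex of the two partners, by 1.2 kcal/mol. For the second comparison, going from B3LYP-D3(BJ)/def2-SVP to PBE0-D3(BJ)/def2-TZVP//B3LYP-D3(BJ)/def2-SVP, in electronic energy in the gas phase, moves the barrier, counted from the complex of the two partners, by 0.1 kcal/mol: the two values count as about the same.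

Next the surroundings change, with two continuum models in each of two solvents. At B3LYP-D3(BJ)/def2-SVP, in electronic energy, a conductor-like polarizable continuum model of toluene in place of the gas phase raises the barrier, counted from the complex of the two partners, by 1.2 kcal/mol. With the other model, at B3LYP-D3(BJ)/def2-SVP, in electronic energy, the SMD (solvation model based on density) continuum model of toluene in place of the gas phase raises the barrier, counted from the complex of the two partners, by 1.8 kcal/mol. Turning to the second solvent, at B3LYP-D3(BJ)/def2-SVP, in electronic energy, a conductor-like polarizable continuum model of acetonitrile in place of the gas phase raises the barrier, counted from the complex of the two partners, by 2.2 kcal/mol. With its other model, at B3LYP-D3(BJ)/def2-SVP, in electronic energy, the SMD (solvation model based on density) continuum model of acetonitrile in place of the gas phase raises the barrier, counted from the complex of the two partners, by 2.7 kcal/mol.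

Where does the step lead? On the right stands `CC(=O)[C@@H:3]1[C:5](N(C)C)=[C:9](C)[O:7][N:4]1C`, a five-membered ring with a double bond between C5 and C9. The step has a reaction energy of -43.8 kcal/mol at ωB97M-V/def2-TZVP//B3LYP-D3(BJ)/def2-SVP in the gas phase, in electronic energy, between the minima at the two ends of the path. The path has a reaction energy of -36.9 kcal/mol at B3LYP-D3(BJ)/def2-SVP in the gas phase, in electronic energy, between the minima at the two ends of the path.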